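Problem. Consider the fragmentation `[H]/N=[CH:8]\[C:2](C(C)(C)O)=[CH:6]/[O:7]N>>CC(C)(O)[C:2]#[CH:6].[H]/N=[CH:8]\[O:7]N`, in which one reactant gives two products. How high is the barrier above the reactant, and what are the lengths of C8-O7, C2-C8 and C6-O7 at the transition state? The answer is wanted in the following convention. The saddle point and the energies are the RGD1 data set's: electronic energies at B3LYP-D3/TZVP in the gas phase, each side as the set optimised it, each molecule on its own. The set assigned the saddle point to this reaction with a trained classifier and reports no path followed from it at a DFT level. Bond orders (Wiberg, IAO basis) and IAO charges are ours, at B3LYP-D3(BJ)/def2-SVP on the set's geometries.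

Solution. The drawn structures fix the bookkeeping. In the reactant `[H]/N=[CH:8]\[C:2](C(C)(C)O)=[CH:6]/[O:7]N`, C2 carries the imine carbon C8 and the tertiary alcohol group, and C6 carries the aminooxy oxygen O7. In the products, O7 is bonded to C8 in `[H]/N=[CH:8]\[O:7]N`, and C2 and C6 share a triple bond in `CC(C)(O)[C:2]#[CH:6]`. C8-O7 forms, while C2-C8 breaks and C6-O7 breaks. The reacting atoms C2, C6, O7 and C8 form a ring of four atoms at the transition state.

The forecaster reasoned that a four-membered ring is poorly suited to an exchange of two sigma bonds. It reasoned further that two strong bonds are given up, so the barrier should be high. Some relief was expected from the imine carbon, which the forecaster thought could accept a lone pair of the oxygen. The forecaster assumed products well above the reactant in energy, so it expected a rather late transition state. The vinylic carbon-oxygen bond should then be strongly stretched. The new carbon-oxygen bond was expected to be substantially formed, though longer than a final single bond.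

For the height of the saddle point the calculation gives a barrier of 84.3 kcal/mol above the reactant. The blind forecast of 84.0 kcal/mol for the barrier came out 0.3 kcal/mol too low, which counts as a hit. The two sides are separated by a reaction energy of 35.5 kcal/mol, and the back reaction has a reverse barrier above the separate products that comes to 48.8 kcal/mol.

The next question is the geometry of the ring. The optimised saddle point has lengths of 1.63 Å for C8-O7 and 1.82 Å for C2-C8 and 1.93 Å for C6-O7 at the transition state. For the forming bond: the forecast of 1.60 Å for C8-O7 came out 0.03 Å too short, which counts as a hit. As to the breaking bond at oxygen, the forecast of 2.00 Å for C6-O7 came out 0.07 Å too long, which counts as a hit. How far each breaking bond has come is read from the bond orders: the bond order of C2-C8 at the transition state, 0.54, is larger than that of C6-O7, 0.38, and C6-O7 is further along than C2-C8 at the transition state. Averaged over the ring, the three forming and breaking bonds have made 57% of their change in bond order on average at the transition state, and this is a central transition state.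

The answer: a barrier of 84.3 kcal/mol above the reactant at B3LYP-D3/TZVP; C8-O7 at 1.63 Å and C2-C8 at 1.82 Å and C6-O7 at 1.93 Å at the transition state.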